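Exam question: trace the addition of the nitrile oxide `C=CC#[N+][O-]` to `CSC1=CC(=O)C=CC1=O` along its reaction path, and state where the transition state lies, how high the barrier is and what the reaction energy is.

Answer: at the reactant end of the path no bond has changed yet, and the reaction as drawn, with labels on the reacting atoms, is `C=C[C:4]#[N+:5][O-:9].CSC1=CC(=O)[CH:2]=[CH:8]C1=O>>C=C[C:4]1=[N:5][O:9][C@@H:8]2C(=O)C(SC)=CC(=O)[C@H:2]12`. The step drawn here, read from left to right, is a 1,3-dipolar cycloaddition of a nitrile oxide to an alkene.

On the left, a vinyl group stands on C4, and C4 is joined by a triple bond to N5. N5 carries a formal positive charge and is bonded to O9, which carries a formal negative charge. The other partner is a six-membered ring with two carbonyl groups and two carbon-carbon double bonds. One of these double bonds is C2-C8, whose two carbons each carry one hydrogen. The other bears the methylthio group on the ring carbon next to the carbonyl carbon that is bonded to C8. C2 is bonded to the remaining carbonyl carbon.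

Reading across the arrow, two bonds form: C4-C2 and O9-C8. They close a ring of five atoms, C4, N5, O9, C8 and C2, which shares C2-C8 with the six-membered ring. C2-C8 drops to a single bond. C4-N5 is drawn triple on the left and double on the right, where N5 and O9 carry no formal charge. The vinyl group, the methylthio group and both carbonyl groups stand unchanged in the drawing.

Two conventions apply from here on. What follows is electronic energy at B3LYP-D3(BJ)/def2-SVP in the gas phase, with each barrier counted from the complex of the two partners, wherever nothing else is named. By bond order is meant the Wiberg bond order in the IAO basis, by charge the IAO charge.

The pairs to watch are C4 with C2 and O9 with C8: at 24% of the stretch of the path in which the bonds change, the electronic energy at B3LYP-D3(BJ)/def2-SVP in the gas phase is 11.9 kcal/mol above the complex of the two partners, with C4-C2 at 2.31 Å (bond order 0.17), O9-C8 at 2.40 Å (0.13). Where does the transition state lie along this stretch? 38% of the stretch of the path in which the bonds change lies before the transition state. How high is it? The calculation gives a barrier of 13.7 kcal/mol in electronic energy above the complex of the two partners at B3LYP-D3(BJ)/def2-SVP in the gas phase, beside a barrier of 16.3 kcal/mol in electronic energy above the complex of the two partners at ωB97M-V/def2-TZVP//B3LYP-D3(BJ)/def2-SVP in the gas phase. How far have the bond changes come at the transition state? Judged by how far the bond changes have come at the transition state, 30% on average (under 40% early, over 60% late), the transition state is early; the per cent of the stretch says where it lies on the way, which is another measure. Along the path the bonds change in one stage.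

Then C4-C2 and O9-C8 are the bonds to read once more: at 97% of the stretch of the path in which the bonds change, the electronic energy at B3LYP-D3(BJ)/def2-SVP in the gas phase is 18.4 kcal/mol below the complex of the two partners, with C4-C2 at 1.56 Å (bond order 0.92), O9-C8 at 1.62 Å (0.81). At 97% of that stretch the path is not yet at its end: the energy there lies 5.5 kcal/mol above the minimum at the product end of the path. The step comes with a reaction energy that comes to -23.9 kcal/mol in electronic energy between the minima at the two ends of the path at B3LYP-D3(BJ)/def2-SVP in the gas phase. B3LYP-D3(BJ)/def2-SVP puts this step's reaction energy too high: on the same geometries ωB97M-V/def2-TZVP gives -33.7 kcal/mol.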